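Which bonds have to be made and broken in `C/[CH:1]=[CH:9]/[CH:5]=[CH:2]\[C:4](C1OCCO1)=[C:7]=O>>C[C@@H:1]1[CH:9]=[CH:5][CH:2]=[C:4](C2OCCO2)[C:7]1=O`? The step drawn here, read from left to right, is a six-electron ring closure of a dienylketene to a cyclohexa-2,4-dienone.

One bond forms, C7-C1, and none breaks. The other changes are changes of drawn bond order: C7-C4 drops to a single bond, C4-C2 rises to a double bond, C2-C5 drops to a single bond, C5-C9 rises to a double bond, and C9-C1 drops to a single bond.

What does the open chain carry at its reacting atoms? In `C/[CH:1]=[CH:9]/[CH:5]=[CH:2]\[C:4](=[C:7]=O)C1OCCO1`, C7 is the ketene carbon, doubly bonded to C4 and to its oxygen. C4 bears a dioxolane ring, attached through the ring carbon between the two oxygens. C1 bears a methyl group and one hydrogen. The C2-C5 double bond is drawn cis, with C4 and C9 as its partners.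

What is new in `C[C@@H:1]1[CH:9]=[CH:5][CH:2]=[C:4](C2OCCO2)[C:7]1=O`? C7-C1 closes a six-membered carbon ring. C7 is now a ring ketone carbon, and C1 is a stereocentre bearing the methyl group and one hydrogen.

Counted from the reactant at its lowest located minimum: electronic energies, gas phase, geometries from B3LYP-D3(BJ)/def2-SVP throughout. This step's barrier is 10.1 kcal/mol at B3LYP-D3(BJ)/def2-SVP and 12.9 kcal/mol at ωB97M-V/def2-TZVP: it moves by +2.8 kcal/mol. The 115 steps of its class computed alike show +2.8 kcal/mol in the median for that change, eight of ten between +2.0 kcal/mol and +3.5 kcal/mol: this step lies inside that span. What carries over to a next step computed alike is the barrier at B3LYP-D3(BJ)/def2-SVP plus the class's median, with an allowance of 0.8 kcal/mol, as an estimate of the barrier at ωB97M-V/def2-TZVP: it held in eight of ten or more of these steps. If nothing is added, this step's barrier at B3LYP-D3(BJ)/def2-SVP is 2.8 kcal/mol off the one at ωB97M-V/def2-TZVP; once the median is added the distance is 0.0 kcal/mol (the sum: 12.9 kcal/mol): within the allowance. The 115 steps counted do not include this step.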